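Which bonds between the labelled atoms have to be made and which broken in `CC(C)[C:1]1=[CH:11][C@@H:7]2[CH2:3][CH2:9][C@H:8]1[C:2](C#N)=[C:5]2C#N>>CC(C)[c:1]1[cH:11][cH:7][c:5](C#N)[c:2](C#N)[cH:8]1.[CH2:3]=[CH2:9]`?

The step drawn here, read from left to right, is a retro-Diels-Alder loss of an alkene from a bicyclooctadiene to an arene.

Two bonds break: C7-C3 and C8-C9. Every pair of atoms bonded on the product side is already bonded on the reactant side, and the changes that remain are changes of bond order.

What is the molecule on the reactant side? It is a bicyclic dinitrile with C7 and C8 as its bridgeheads. Three bridges link them: the double bond between C11 and C1, the double bond between C5 and C2, and the saturated pair C3 and C9.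

What sits at the reacting atoms? C7 and C8 carry one hydrogen each, and C3 and C9 are methylene carbons. C1 bears the isopropyl group, C11 bears a hydrogen, and C2 and C5 bear one cyano group each.

What stands on the product side? There are two molecules. The first is ethene, made of C3 and C9, and C3-C9 rises to a double bond. The second is a substituted benzene whose ring runs C1, C11, C7, C5, C2, C8. In it the two cyano groups stand on neighbouring carbons, C8 lies between C1 and C2, and C5 is para to C1.

How do the ring bonds differ between the two sides? C7-C11, C7-C5, C1-C8 and C8-C2 are single in the reactant and gain double-bond character in the benzene ring. C11-C1 and C2-C5 are double in the reactant and are ring bonds of the benzene in the product.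

Each reaction energy is taken between the separate, relaxed molecules of the two sides; the geometries come from B3LYP-D3(BJ)/def2-SVP and stay the same at both levels; electronic energies in the gas phase are used throughout. This step's reaction energy reads -3.3 kcal/mol at B3LYP/def2-SVP and 4.6 kcal/mol at B3LYP-D3(BJ)/def2-SVP; the shift is +7.9 kcal/mol; the reaction energy's sign turns between the two levels. In this class, with 149 steps counted, the shift has its median at +8.0 kcal/mol; +7.2 kcal/mol to +9.4 kcal/mol holds eight of ten; among those counted, this step lies inside that span. For a further step in this class, add 8.0 kcal/mol to its reaction energy at B3LYP/def2-SVP to estimate the one at B3LYP-D3(BJ)/def2-SVP, usually to within 1.4 kcal/mol (how far that span reaches from its median); that margin is on the change of level alone. Applied to this step, the rule turns -3.3 kcal/mol into 4.7 kcal/mol (plus 8.0 kcal/mol); at B3LYP-D3(BJ)/def2-SVP the calculation gives 4.6 kcal/mol, 0.1 kcal/mol away, inside the margin.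

How often such an estimate holds was counted on some computed cases of the class; for further cases it may hold less often.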